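A: The forecaster saw the drawn reaction, `C1C[C@H]2[C@H]([C@@H](CC[N:3]2CCCNC(=O)c2cc(ccc2O)C)C)CC1.C[CH2:5][Br:9]>>Cc1ccc(O)c(C(=O)NCCC[N@+:3]2([CH2:5]C)CC[C@@H](C)[C@@H]3CCCC[C@@H]32)c1.[Br-:9]`, along with the level and the medium, and it saw no number from the calculation.

B: What can anyone read off that drawing?

A: The substrate carries a phenol ring with an amide group, and a three-carbon chain runs from the amide nitrogen to the ring nitrogen N3. N3 stands in a six-membered ring fused to a second six-membered ring. The bromoethane offers its methylene carbon C5, which bears Br9 and a methyl group. N3-C5 forms and C5-Br9 breaks. Two neutral molecules give a cation and a bromide.

B: What class of step is that?

A: In kind, the step is an SN2 attack on an alkyl halide by a tertiary amine.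

B: How did the forecaster reason about the height of the barrier?

A: The forecaster reasoned that the growing separation of charge would push the barrier up. It thought three alkyl groups would make N3 a strong nucleophile. It expected the ring frame around N3 to raise the barrier, and it expected the methyl group on C5 to raise it further. It argued that the large substrate should stabilise the developing charge. It also expected a further cost in free energy for bringing two molecules together.

B: And the two changing bonds?

A: The forecaster judged that the transition state should be late. It expected C5-Br9 to be stretched well beyond its normal length. It expected N3-C5 to be somewhat long for an amine because of the ring frame around N3.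

B: Now the calculation. What stands behind its numbers?

A: Energies and coordinates were computed with the neural network potential OrbMol v2. The zero is the separate molecules, in gas-phase free energy (Grimme's treatment of low modes, 298 K, 1 atm), where nothing else is named.

B: How high is the step?

A: This step has a barrier that comes to 36.5 kcal/mol. The blind guess of 30.0 kcal/mol for the barrier turned out 6.5 kcal/mol too low. The path was traced from a single starting conformer.

B: What do the two bonds look like at the saddle point?

A: Wiberg bond orders and charges come from GFN2-xTB. The saddle point has an N3-C5 bond order of 0.28 at the saddle point beside a C5-Br9 bond order of 0.57. By these bond orders, the transition state lies earlier than the late one the forecaster expected.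

B: And in distances? Take the new bond.

A: The product has N3-C5 of length 1.52 Å in the path's last minimum, and the saddle point has N3-C5 measuring 2.13 Å in the transition structure. The guess of 2.08 Å for N3-C5 was 0.05 Å too short.

B: The bond to bromine?

A: The reactant has C5-Br9 at 1.96 Å at the path's reactant end, and the saddle point has C5-Br9 measuring 2.48 Å in the transition structure. The guess of 2.52 Å for C5-Br9 lay 0.04 Å too long. The potential imitates ωB97M-V in def2-TZVPD.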